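Look first at what the drawing gives you: `O=c1o[cH:4][cH:3][cH:5][cH:1]1.C[C:9](C(F)(F)F)=[CH2:2]>>C[C@:9]1(C(F)(F)F)[C@@H:4]2OC(=O)[C@@H:1]([CH:5]=[CH:3]2)[CH2:2]1`. In the ring, C4 carries the ring oxygen and C1 stands next to the carbonyl carbon. On the alkene, C9 bears a methyl group and a trifluoromethyl group, while C2 is a methylene end. As drawn, from left to right, this step is a Diels-Alder reaction of a 2-pyrone with an alkene. What must change? Two bonds form, C1-C2 and C4-C9. C2-C9, C1-C5 and C3-C4 drop to single bonds, and C5-C3 rises to a double bond.

How high should this climb be? The forecaster reasoned that the ring would give up a stabilisation of its own on the way to the product. It expected a barrier raised by that loss, set against a simple cyclic diene meeting an alkene. C9 would become quaternary and should add a further penalty. And the far end of the step? The forecaster thought that turning two pi bonds into two sigma bonds would pay well. It reasoned that the lost ring stabilisation and the bridged product with its quaternary centre would trim that gain considerably.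

Now you need a convention. What follows is electronic energy at ωB97M-V/def2-TZVP on geometries from B3LYP-D3(BJ)/def2-SVP in the gas phase, with each barrier counted from the separated molecules, wherever nothing else is named. The saddle point then stands at a barrier that comes to 19.8 kcal/mol in electronic energy above the separated molecules at ωB97M-V/def2-TZVP//B3LYP-D3(BJ)/def2-SVP in the gas phase. The blind forecast of 29.0 kcal/mol for the barrier in electronic energy above the separated molecules at ωB97M-V/def2-TZVP//B3LYP-D3(BJ)/def2-SVP in the gas phase was 9.2 kcal/mol too high.

Is that the only barrier you can quote? Bring in the zero-point energy and you reach a barrier that comes to 21.2 kcal/mol in electronic energy with zero-point energy above the separated molecules at ωB97M-V/def2-TZVP//B3LYP-D3(BJ)/def2-SVP in the gas phase. The enthalpy of activation is the heat that must go in to carry the starting molecules to the saddle point at constant pressure. Here the calculation has a barrier that comes to 20.4 kcal/mol in enthalpy above the separated molecules at ωB97M-V/def2-TZVP//B3LYP-D3(BJ)/def2-SVP in the gas phase. Turn to free energy and you meet a barrier that comes to 35.2 kcal/mol in free energy (harmonic, 1 atm) above the separated molecules at ωB97M-V/def2-TZVP//B3LYP-D3(BJ)/def2-SVP in the gas phase. Change the treatment of the low modes and you have a barrier that comes to 35.5 kcal/mol in free energy (low modes after Grimme, 1 atm) above the separated molecules at ωB97M-V/def2-TZVP//B3LYP-D3(BJ)/def2-SVP in the gas phase. What does the standard state do? The harmonic route now offers a barrier that comes to 33.3 kcal/mol in free energy (harmonic, 1 M) above the separated molecules at ωB97M-V/def2-TZVP//B3LYP-D3(BJ)/def2-SVP in the gas phase. The Grimme route offers a barrier that comes to 33.6 kcal/mol in free energy (low modes after Grimme, 1 M) above the separated molecules at ωB97M-V/def2-TZVP//B3LYP-D3(BJ)/def2-SVP in the gas phase.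

From where do you count? The two partners can also sit together as a complex, a minimum at the reactant end of the path. From there you read a barrier that comes to 26.0 kcal/mol in electronic energy above the complex of the two partners at ωB97M-V/def2-TZVP//B3LYP-D3(BJ)/def2-SVP in the gas phase. Free energy from that same start comes to a barrier that comes to 30.6 kcal/mol in free energy (harmonic, 1 atm) above the complex of the two partners at ωB97M-V/def2-TZVP//B3LYP-D3(BJ)/def2-SVP in the gas phase. With the other low-mode treatment you find a barrier that comes to 28.9 kcal/mol in free energy (low modes after Grimme, 1 atm) above the complex of the two partners at ωB97M-V/def2-TZVP//B3LYP-D3(BJ)/def2-SVP in the gas phase. How far apart are the two zeros? Counted from the complex of the two partners the barrier in electronic energy at B3LYP-D3(BJ)/def2-SVP in the gas phase is 8.2 kcal/mol higher than counted from the separated molecules. One caution: in a basis of this size each partner borrows the other's basis functions once the two are close, which lowers the complex and the transition state by a few kcal/mol against the separated molecules (basis-set superposition).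

Where does the step lead? The calculation has a reaction energy that comes to -29.8 kcal/mol in electronic energy between the separate, relaxed molecules of the two sides at ωB97M-V/def2-TZVP//B3LYP-D3(BJ)/def2-SVP in the gas phase. The blind forecast of -19.0 kcal/mol for the reaction energy in electronic energy between the separate, relaxed molecules of the two sides at ωB97M-V/def2-TZVP//B3LYP-D3(BJ)/def2-SVP in the gas phase was 10.8 kcal/mol too high. The path itself shows a reaction energy that comes to -23.7 kcal/mol in electronic energy between the minima at the two ends of the path at ωB97M-V/def2-TZVP//B3LYP-D3(BJ)/def2-SVP in the gas phase. The geometry method gives a reaction energy that comes to -17.3 kcal/mol in electronic energy between the minima at the two ends of the path at B3LYP-D3(BJ)/def2-SVP in the gas phase.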